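I begin with the bonds that form and break, and I need the whole step in view for that.

`c1ccc([C@@H]2C[C:6](=[O:1])C[C@H](c3ccccc3)S2)cc1.[RuH2:4]<-1<-2(<-[NH:3](CC[P]1(C(C)C)C(C)C)CC[P]2(C(C)C)C(C)C)<-[C-]#[O+]>>c1ccc([C@@H]2C[C@@H:6]([O-:1])C[C@H](c3ccccc3)S2)cc1.[RuH+:4]<-1<-2(<-[C-]#[O+])<-[P](C(C)C)(C(C)C)CC[NH:3]2CC[P]1(C(C)C)C(C)C`

As the drawing has it, C6-H4 forms, and Ru4-H4 breaks. I give the moving atom its name: H4 leaves the metal as a hydride and lands on the carbonyl carbon. The step is the shift of a hydride from a pincer complex of ruthenium to a carbonyl group, as far as the ion pair. I take all my shapes and energies from one place. Both geometries and energies were obtained with a neural network potential named OrbMol v2. Now I read the metal. The ligands on Ru4 at the start include carbon monoxide and an amine pincer with two diisopropylphosphino arms. Ru4 also carries a further hydride without a label, and that one stays through the whole step. N3 is bonded to Ru4 and carries H3. The carbon monoxide stays on Ru4 as well.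

Now the organic partner. C6 sits in a ring that holds one sulfur atom, with O1 on C6. Each ring carbon beside the sulfur bears a phenyl group, and the drawing gives both of those carbons a stereo mark. At the end C6 carries the former H4 and a stereo mark of its own. O1 now bears a negative charge, and the ruthenium bears a positive one.

The drawing leaves me three questions. How do the partners lie at the start? What holds O1 at the end? Does H4 part fully from Ru4 there?

I take the start first. At the start the two molecules lie together as one complex. No bond lengths are given for the start and the end, as too few were checked.

Next comes the saddle point, and I follow the moving hydrogen. C6-H4 is 1.65 Å at the saddle. Ru4-H4 is 1.78 Å in the transition state. The angle Ru4-H4-C6 is 145° at the saddle point. Then I look at the carbonyl group. At the transition state O1-C6 measures 1.25 Å. Its oxygen already has a partner on the pincer. O1···H3 reads 1.94 Å at the transition state. At the saddle point N3-H3 stands at 1.03 Å. The angle N3-H3-O1 measures 149° at the transition state. I check the pincer on the metal too. At the saddle point Ru4-N3 measures 2.19 Å.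

Then I reach the end. The step ends at an ion pair, in which O1 is held by H3 on N3. It is not drawn, but at the end H4 is still held by Ru4 as well.

I turn to the energies now. OrbMol v2 approximates ωB97M-V/def2-TZVPD, and a small network taught at that level on similar steps corrected the electronic energies. Zero-point energy is not part of the electronic energies, while a hydrogen moves in this step. The zero is the starting form, in gas-phase electronic energy. I read a 9.1 kcal/mol barrier for this step. The barrier starts from one arrangement and conformer of the partners, and a lower one is not ruled out. The second minimum sits 5.9 kcal/mol above the first. I note a return barrier of 3.2 kcal/mol as my last entry.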